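`O=[N+]([O-])c1cccc([C:1]#[N+:6][O-:2])c1.COC(=O)[C:7]#[C:3]C(F)(F)F`

The job is to make C1-C3 and O2-C7 and to break nothing outright: `O=[N+]([O-])c1cccc([C:1]#[N+:6][O-:2])c1.COC(=O)[C:7]#[C:3]C(F)(F)F>>COC(=O)[c:7]1[o:2][n:6][c:1](-c2cccc([N+](=O)[O-])c2)[c:3]1C(F)(F)F`. The step drawn here, read from left to right, is a 1,3-dipolar cycloaddition of a nitrile oxide to an alkyne. The nitrile oxide is `O=[N+]([O-])c1cccc([C:1]#[N+:6][O-:2])c1`, a benzene ring with a nitro group and, meta to it, the reacting unit. In that unit C1 is joined to the ring and carries a triple bond to N6, and N6 is joined to O2. N6 has the formal positive charge and O2 the formal negative one. These three atoms, C1, N6 and O2, are the reacting atoms of this partner. The alkyne is `COC(=O)[C:7]#[C:3]C(F)(F)F`, and its reacting atoms are C7 and C3, held by a triple bond. C7 bears a methyl ester through the carbonyl carbon, and C3 bears a trifluoromethyl group. Neither alkyne carbon has a hydrogen on it. The pairing as drawn is specific: C1 goes to C3, the carbon with the trifluoromethyl group, and O2 goes to C7, the carbon with the ester. C1-N6 is a triple bond on the left and drops to a double bond on the right. C3-C7 is also a triple bond on the left and drops to a double bond on the right. N6-O2 is drawn as a single bond on both sides. What is new in the product, `COC(=O)[c:7]1[o:2][n:6][c:1](-c2cccc([N+](=O)[O-])c2)[c:3]1C(F)(F)F`, is a five-membered ring of O2, N6, C1, C3 and C7, and the formal charges on N6 and O2 are gone. C1 now bears the nitrophenyl group, C3 the trifluoromethyl group and C7 the ester, while O2 and N6 carry no substituent. Electronic energies in the gas phase, barriers from the separated molecules; both levels on geometries from B3LYP-D3(BJ)/def2-SVP. The barrier of this step: 5.5 kcal/mol at B3LYP-D3(BJ)/def2-SVP; 9.4 kcal/mol at ωB97M-V/def2-TZVP; the move, +3.9 kcal/mol. In its class, 107 steps computed alike, the same change comes to +4.4 kcal/mol in the median and to between +3.4 kcal/mol and +6.1 kcal/mol in eight of ten: this step lies inside that span. The barrier at B3LYP-D3(BJ)/def2-SVP with the class's median added came within 1.7 kcal/mol of the barrier at ωB97M-V/def2-TZVP in eight of ten or more of these steps: allow for as much on a next step of the class. This step's own sum, 9.9 kcal/mol, misses its barrier at ωB97M-V/def2-TZVP by 0.5 kcal/mol: within the allowance.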